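A: Take `c1ccc([C@H:7]2[C:3](c3ncco3)=[CH:9][CH2:6][N:2]=[N:1]2)cc1>>c1ccc(/[CH:7]=[C:3](\c2ncco2)[CH:9]=[CH2:6])cc1.[N:1]#[N:2]`. The bonds to break are C7-N1 and C6-N2, and no new connection between atoms is made.

B: Then which bonds change their order?

A: Three carbon-carbon bonds and the link between the nitrogens. C7-C3 rises to a double bond, C9-C6 rises to a double bond, and C3-C9 drops to a single bond. N2-N1 rises to a triple bond.

B: Where do those atoms sit in the reactant?

A: `[CH:9]1=[C:3](c2ncco2)[C@H:7](c2ccccc2)[N:1]=[N:2][CH2:6]1` holds a ring of six atoms, running C7, C3, C9, C6, N2, N1 and back to C7. C7 bears a phenyl ring and one hydrogen, and its configuration is drawn. C3 bears an oxazole ring, joined through the carbon that lies between the oxygen and the nitrogen of that ring. C9 carries one hydrogen, and C6 is a methylene group.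

B: So the ring holds two double bonds, C3-C9 and N2-N1, and each nitrogen has one bond to carbon?

A: Yes, N1 to C7 and N2 to C6.

B: And what comes out?

A: The two nitrogens leave as `N#N`. The four carbons C7, C3, C9 and C6 stay joined as a chain, the diene `[CH2:6]=[CH:9]/[C:3](=[CH:7]/c1ccccc1)c1ncco1`, with C6 as its methylene end, the phenyl ring on C7 and the oxazole ring on C3.

B: One ring gives two molecules, with C7 and C6 each losing a nitrogen. How high is the saddle point on that path?

A: No structure was relaxed in a solvent: each number there rests on single points at the gas-phase geometries and is set against the gas phase; energies are electronic, at B3LYP-D3(BJ)/def2-SVP, the barrier counted from the minimum at the reactant end of the path; 0.5 kcal/mol or less counts as about the same.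

B: The calculation finds a barrier of 7.0 kcal/mol in the gas phase.

A: The saddle point here stands between the ring with its C7-N1 and C6-N2 bonds and the separated diene and dinitrogen.

B: The conductor-like model raises the barrier by 1.6 kcal/mol in acetonitrile and raises it by 0.8 kcal/mol in toluene.

A: SMD raises the barrier by 2.1 kcal/mol in acetonitrile and raises it by 1.1 kcal/mol in toluene.

B: The conductor-like model and SMD lie within 0.5 kcal/mol of each other in the barrier, for each solvent.

A: By charge is meant the IAO charge.

B: The labelled atoms are, as drawn, the ring atoms C7, C3, C9, C6, N2 and N1: C7-N1 and C6-N2 break, C7-C3 and C9-C6 rise to double bonds, C3-C9 drops to a single bond and N2-N1 rises to a triple bond.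

A: At the transition state the labelled atoms bear about as much charge, signs aside, as at the reactant end of the path.

B: Of every 100 steps computed alike whose labelled atoms bear about as much charge, signs aside, at the transition state, acetonitrile in the conductor-like model lowers the barrier in 46, leaves it about the same in 36 and raises it in 18: this step is one of the 18 with the higher barrier; in SMD acetonitrile raises this step's barrier.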